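A: How high is the barrier of this step, and how far does the number differ from one level of theory to another?

B: Look first at the groups around the reacting atoms in `COC(=O)C[n:5]1[n:2][n:8][c:7](C(F)(F)F)[n:6]1>>COC(=O)C[N-:5][N+:6]#[C:7]C(F)(F)F.[N:2]#[N:8]`. The ring on the left has five members, four nitrogens and one carbon. N5 carries a methylene group that leads on to the methyl ester group, and C7 carries the trifluoromethyl group, while N2, N8 and N6 carry no substituent. As drawn, from left to right, this step is a loss of dinitrogen from a 2,5-disubstituted tetrazole to a nitrile imine. Two bonds of the ring must break, C7-N8 and N5-N2, and N2 and N8 leave as dinitrogen. What remains is the open chain of N5, N6 and C7, drawn with a formal negative charge on N5, a formal positive charge on N6 and a triple bond between N6 and C7.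

That brings us to your question. How high is the saddle point, what does the whole step cost, and what becomes of each number at another level? The saddle point and the minima on both sides were optimised at B3LYP-D3(BJ)/def2-SVP, and every other level here is a single point on those geometries. The level is B3LYP-D3(BJ)/def2-SVP in the gas phase and the energies are given in electronic energy, unless something else is named; a barrier is counted from the reactant at its lowest located minimum. For the saddle point, the calculation gives a barrier of 43.2 kcal/mol in electronic energy above the reactant at its lowest located minimum at B3LYP-D3(BJ)/def2-SVP in the gas phase. For the whole step, it finds a reaction energy of 23.9 kcal/mol in electronic energy between the separate, relaxed molecules of the two sides at B3LYP-D3(BJ)/def2-SVP in the gas phase.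

Now keep those geometries and change the basis set. On those geometries, the calculation yields a barrier of 42.2 kcal/mol in electronic energy above the reactant at its lowest located minimum at B3LYP-D3(BJ)/6-31G(d)//B3LYP-D3(BJ)/def2-SVP in the gas phase. The two sides of the step are separated by a reaction energy of 24.4 kcal/mol in electronic energy between the separate, relaxed molecules of the two sides at B3LYP-D3(BJ)/6-31G(d)//B3LYP-D3(BJ)/def2-SVP in the gas phase. How large is the shift? Set against B3LYP-D3(BJ)/def2-SVP, B3LYP-D3(BJ)/6-31G(d)//B3LYP-D3(BJ)/def2-SVP moves the barrier, counted from the reactant at its lowest located minimum, by 1.0 kcal/mol, which counts as about the same, both in electronic energy in the gas phase.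

Next in line is another name. On the same geometries, we meet a barrier of 52.1 kcal/mol in electronic energy above the reactant at its lowest located minimum at M06-2X/6-31G(d)//B3LYP-D3(BJ)/def2-SVP in the gas phase. The whole step carries a reaction energy of 28.0 kcal/mol in electronic energy between the separate, relaxed molecules of the two sides at M06-2X/6-31G(d)//B3LYP-D3(BJ)/def2-SVP in the gas phase. What is the shift this time? Set against B3LYP-D3(BJ)/def2-SVP, M06-2X/6-31G(d)//B3LYP-D3(BJ)/def2-SVP raises the barrier, counted from the reactant at its lowest located minimum, by 8.9 kcal/mol, both in electronic energy in the gas phase.

Now the same name with a second basis set. On those geometries, we find a barrier of 50.0 kcal/mol in electronic energy above the reactant at its lowest located minimum at M06-2X/6-311+G(d,p)//B3LYP-D3(BJ)/def2-SVP in the gas phase. For the two sides, we read a reaction energy of 22.8 kcal/mol in electronic energy between the separate, relaxed molecules of the two sides at M06-2X/6-311+G(d,p)//B3LYP-D3(BJ)/def2-SVP in the gas phase. And the shift? Set against B3LYP-D3(BJ)/def2-SVP, M06-2X/6-311+G(d,p)//B3LYP-D3(BJ)/def2-SVP raises the barrier, counted from the reactant at its lowest located minimum, by 6.8 kcal/mol, both in electronic energy in the gas phase.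

One name remains. On the same geometries, it delivers a barrier of 50.1 kcal/mol in electronic energy above the reactant at its lowest located minimum at PBE0-D3(BJ)/def2-TZVP//B3LYP-D3(BJ)/def2-SVP in the gas phase. The whole step stands at a reaction energy of 29.2 kcal/mol in electronic energy between the separate, relaxed molecules of the two sides at PBE0-D3(BJ)/def2-TZVP//B3LYP-D3(BJ)/def2-SVP in the gas phase. What is the last shift? Set against B3LYP-D3(BJ)/def2-SVP, PBE0-D3(BJ)/def2-TZVP//B3LYP-D3(BJ)/def2-SVP raises the barrier, counted from the reactant at its lowest located minimum, by 6.9 kcal/mol, both in electronic energy in the gas phase.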